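The reactant is a four-membered cyclic ether that carries a methoxy group on the ring carbon opposite the ring oxygen; the product is a three-membered cyclic ether with a methoxymethyl side chain.

`C[O:6][CH:2]1C[O:1][CH2:3]1>>C[O:6][CH2:3][C@H:2]1C[O:1]1`

Read from the drawing, O6-C3 forms, C2-O1 forms, O1-C3 breaks and O6-C2 breaks, and the reacting atoms lie in a ring of four atoms at the transition state.

Bond by bond, the Wiberg order (IAO basis, at B3LYP-D3(BJ)/def2-SVP) at the reactant end of the path, then at the transition state, then at the product end: O6-C3 0.04, 0.46, 0.97; C2-O1 0.02, 0.25, 0.94; O1-C3 0.96, 0.29, 0.03; O6-C2 0.99, 0.56, 0.03. O1-C3 is a carbon-oxygen bond of the ether ring, joining the ring oxygen to a ring methylene group, whereas C2-O1 spans the ring between that oxygen and the carbon that bears the methoxy group; at the transition state O1-C3, which breaks, has gone through 72% of its change in bond order, the most among the bonds that form or break, and C2-O1, which forms, through 25%, the least. The synchronicity at the transition state is 0.82: it is counted over the bonds that form or break (O6-C3, C2-O1, O1-C3 and O6-C2), and 1 would mean that all of them have gone through the same share of their change in bond order.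

Atom by atom, the IAO charge, at B3LYP-D3(BJ)/def2-SVP, in e at the reactant end of the path, the transition state, the product end: C3 -0.05, -0.02, -0.04; O1 -0.42, -0.58, -0.40; C2 0.07, 0.07, 0.06; O6 -0.37, -0.38, -0.38. O1 is the ring oxygen on both sides of the drawing, bonded throughout to the unlabelled methylene carbon, with C3 as its other neighbour in the reactant and C2 in the product; at the transition state O1 is more negative than at the reactant end of the path, by 0.16 e, and than at the product end, by 0.18 e. Signs left aside, there is more charge on the labelled atoms at the transition state than at the reactant end of the path or at the product end. Added up over the changing bonds that end at one atom, the Wiberg orders at the reactant end of the path, at the transition state and at the product end come to: O1 (C2-O1 and O1-C3): 0.98, 0.54, 0.97, lowest at the transition state. Lowest at the transition state, by 0.10 or more against both ends, in 95, neither lowest nor highest by that much in 5, highest in 0: that is how the sum of the orders of an atom's changing bonds stands in every 100 labelled atoms, in the steps computed for this set as this one was, that have two or more such bonds and are more negative at the transition state than at either end of the path; O1 is among the 95 with the lowest sum at the transition state.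

For this exchange of the methoxy oxygen O6 and the ring oxygen O1 between the neighbouring carbons C2 and C3, the calculation gives a barrier of 81.6 kcal/mol in electronic energy above the minimum at the reactant end of the path at ωB97M-V/def2-TZVP//B3LYP-D3(BJ)/def2-SVP in the gas phase.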